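Start with the drawing: `C[N+:7]([CH-:9][C:8](F)=[CH2:1])=[CH2:4]>>C[N:7]1[CH:9]=[C:8](F)[CH2:1][CH2:4]1`. The step drawn here, read from left to right, is a 1,5-electrocyclisation of a C-vinyl azomethine ylide. What sits at the reacting atoms? You see two methylene ends, C1 and C4, each with two hydrogens. C1 is double-bonded to C8, and C8 carries the fluorine. C4 is double-bonded to N7, which carries the methyl group and the formal positive charge. Between C8 and N7 stands C9, with one hydrogen and the formal negative charge. Which bonds have to change? The new bond C4-C1 forms between the two methylene ends. N7-C4 drops to a single bond, C8-C1 drops to a single bond, and C9-C8 rises to a double bond. And the formal charges? The product has none: it is a five-membered ring of N7, C9, C8, C1 and C4. Nothing was optimised in a solvent model: the gas-phase geometries are kept, and the energy in such a model is computed on them as they are; barriers are heights above the reactant at its lowest located minimum; the level is B3LYP-D3(BJ)/def2-SVP throughout, and the kind of energy is electronic. From a conductor-like polarizable continuum model of acetonitrile to the SMD (solvation model based on density) continuum model of acetonitrile this step's barrier goes from 13.4 kcal/mol to 12.9 kcal/mol; the shift with the change of model is -0.5 kcal/mol. With 169 steps of this class counted, this change of model moves the barrier by -0.5 kcal/mol in the median; -0.6 kcal/mol to -0.3 kcal/mol covers eight of ten steps; this step, itself counted, lies within that span. For a further step that belongs to this class, take 0.5 kcal/mol off the value in the conductor-like model of acetonitrile, and the result estimates that step's barrier in the SMD model of acetonitrile; that estimate has a margin of 0.2 kcal/mol, the span's greatest distance from the median; no error of a continuum model is in that margin, only the spread of the shift. Put to this step, the rule gives 13.4 kcal/mol less 0.5 kcal/mol, or 12.9 kcal/mol: to the tenth the barrier computed in the SMD model of acetonitrile; had nothing been taken off, 0.5 kcal/mol would lie between the two.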